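A forecaster looking at this step could see the reactant `[CH:9]#[C:3][C@@H:4](CCC)[O:2][S:5]C`, the product `CCC[CH:4]=[C:3]=[CH:9][S@@:5](C)=[O:2]` and the list of bonds that change; no energy, distance or charge from the calculation was in view. The drawn structures already say a good deal. In the reactant, C4 carries a propyl chain, a hydrogen, the terminal alkyne and the oxygen O2, and O2 is joined to a sulfur bearing a methyl group. In the product, the sulfur is bonded to C9 and keeps the oxygen, and C3 is the central carbon of an allene. C4-O2 breaks and C9-S5 forms. C3-C4 rises to a double bond, O2-S5 is drawn as a double bond, and the triple bond between C3 and C9 becomes a double bond. The five atoms O2, C4, C3, C9 and S5 make up the ring of the transition state.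

From these structures one would expect the sulfur to attack C9 as the carbon-oxygen bond loosens. The forecaster reasoned that the propyl chain should stabilise partial positive character at C4. It thought the methyl group should make the sulfur a good nucleophile toward C9. The forecaster argued that the short sulfoxide bond should be a clear gain over the weak oxygen-sulfur single bond, so the step should run downhill and the barrier should come down with it. Against this, the forecaster judged that an alkyne should be a less flexible partner than an alkene, and that an allene should be a less comfortable product than a simple olefin. The forecaster concluded that a figure for the barrier should come from balancing these influences. The forecaster expected the carbon-oxygen bond to be stretched beyond its normal length yet still present at the transition state, and the carbon-sulfur bond to be long. The forecaster expected the transition state to stand in the middle of the path, even for a step thought to run downhill.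

The breaking bond comes first in the calculation, where the optimised structures have a C4-O2 distance of 1.44 Å at the reactant end of the path and a C4-O2 distance of 1.90 Å at the transition state. The forecast of 2.05 Å for C4-O2 was 0.15 Å too long, which counts as a hit. On the sulfur side, the path ends with a C9-S5 distance of 1.84 Å at the product end of the path, and the saddle point has a C9-S5 distance of 2.36 Å at the transition state. The forecast of 2.40 Å for C9-S5 was 0.04 Å too long, which counts as a hit.

The energies are next. The level is ωB97M-V/def2-TZVP//B3LYP-D3(BJ)/def2-SVP in the gas phase and the energies are given in electronic energy, unless something else is named; a barrier is counted from the minimum at the reactant end of the path. The two ends of the path are separated by a reaction energy of -4.9 kcal/mol in electronic energy between the minima at the two ends of the path at ωB97M-V/def2-TZVP//B3LYP-D3(BJ)/def2-SVP in the gas phase. The climb to the saddle point comes out as a 21.1 kcal/mol barrier in electronic energy above the minimum at the reactant end of the path at ωB97M-V/def2-TZVP//B3LYP-D3(BJ)/def2-SVP in the gas phase. The blind forecast of 16.0 kcal/mol for the barrier in electronic energy above the minimum at the reactant end of the path at ωB97M-V/def2-TZVP//B3LYP-D3(BJ)/def2-SVP in the gas phase was 5.1 kcal/mol too low.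

What remains is the look of the saddle point. By bond order is meant the Wiberg bond order in the IAO basis, by charge the IAO charge, at B3LYP-D3(BJ)/def2-SVP. The two bonds of the shift have a C9-S5 bond order of 0.36 at the transition state and a C4-O2 bond order of 0.46. The three neighbouring bonds carry a C3-C4 bond order of 1.36, an O2-S5 bond order of 1.12 and a C9-C3 bond order of 2.41. The reactant has O2 with a charge of -0.50 e at the reactant end of the path and S5 with a charge of 0.32 e, and the saddle point has O2 with a charge of -0.66 e at the transition state and S5 with a charge of 0.66 e. C9-S5 stands at 44% of its change in bond order, and C4-O2 stands at 51% of its change in bond order. On average the two forming and breaking bonds stand at 48% of their change in bond order. The blind forecast that the transition state would be central holds: the transition state is central.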